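On seeing `C[C:1]#[N+:4][S-:8].C[C:2]1=[CH:9]CCCC1=O>>C[C:1]1=[N:4][S:8][C@:2]2(C)C(=O)CCC[C@H:9]12`, the forecaster reasoned that the carbonyl group would polarise the double bond between C2 and C9 and leave C9 as the electrophilic end. As drawn, from left to right, this step is a 1,3-dipolar cycloaddition of a nitrile sulfide to an alkene. Partner A is `C[C:1]#[N+:4][S-:8]`, which bears C1, N4 and S8, and partner B is `C[C:2]1=[CH:9]CCCC1=O`, which bears C2 and C9.

What stands on the page, before any energy is asked about? C1 carries a methyl group and is joined to N4 by a triple bond. N4 bears the formal positive charge, and S8 on its other side bears the formal negative one. C2 and C9 share the double bond of a six-membered ring. C2 bears a methyl group and adjoins the carbonyl carbon, while C9 bears a hydrogen. Two bonds form, C1-C9 and S8-C2. C9-C2 drops to a single bond, and C1-N4 drops to a double bond. The product as drawn holds a five-membered ring fused to the six-membered ring.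

Which new bond should be the tighter one? The forecaster mistook C1 for the nucleophilic end of the dipole toward that alkene, though in a nitrile sulfide that end is the sulfur, and it reasoned from this premise that C1-C9 should be the more advanced bond, at a distance typical of carbon-carbon bonds in cycloaddition transition states. What of the other end? The forecaster thought that a bond from sulfur to carbon would be long by nature, and it expected the methyl and carbonyl groups flanking C2 to hold S8 back further. The forecaster concluded that S8-C2 should lag clearly behind at a considerably greater distance.

How high should the climb be? The forecaster reasoned that a reactive dipole and an activated alkene would keep the cost down. It expected the ring-bound, trisubstituted alkene and the bending of the dipole to add cost, and it judged the height above the complex of the two partners accordingly. And the look of the saddle point? The forecaster concluded that the advancement of C1-C9 should make the transition state central.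

Each of these claims now needs its number. What has to be known next is how close the reacting atoms stand at the saddle point. The calculation has a C1-C9 distance of 2.19 Å at the transition state. The forecast of 2.18 Å for C1-C9 is 0.01 Å shorter than the calculated value and counts as a hit. The sulfur end comes with an S8-C2 distance of 2.84 Å. The forecast of 2.62 Å for S8-C2 is 0.22 Å shorter than the calculated value.

Distances mean little until the end of the path is known. Next come a C1-C9 distance of 1.53 Å at the product end of the path and an S8-C2 distance of 1.89 Å.

Even then, a distance is a poor measure of bonding, and a second measure has to be defined. By bond order is meant the Wiberg bond order in the IAO basis, by charge the IAO charge, at B3LYP-D3(BJ)/def2-SVP. The two new bonds come with a bond order of 0.31 for C1-C9 at the transition state and a bond order of 0.18 for S8-C2. Within the two partners the optimised structure has a bond order of 2.17 for C1-N4 and a bond order of 1.52 for C9-C2.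

How far has each new bond come on its way? C1-C9 has made 31% of its change in bond order, and S8-C2 has made 20% of its change in bond order. On average the two forming bonds stand at 26% of their change in bond order. The same structure has a synchronicity of 0.79 at the transition state. Along the path C1-C9 changes before S8-C2. As to where the saddle point stands on the path, the blind forecast that the transition state would be central does not hold: the saddle point is early.

The orbitals of the separate partners are the next thing to examine. Partner A has the HOMO of partner A at -5.7 eV at B3LYP-D3(BJ)/def2-SVP and the LUMO of partner A at -0.2 eV at B3LYP-D3(BJ)/def2-SVP. Partner B has the HOMO of partner B at -6.6 eV at B3LYP-D3(BJ)/def2-SVP and the LUMO of partner B at -1.4 eV at B3LYP-D3(BJ)/def2-SVP. The gap from the HOMO of partner B to the LUMO of partner A at B3LYP-D3(BJ)/def2-SVP, 6.4 eV, is larger than the gap from the HOMO of partner A to the LUMO of partner B at B3LYP-D3(BJ)/def2-SVP, 4.3 eV.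

Does charge actually pass between the partners by the saddle point? Partner A has given up 0.05 e of charge at the transition state, and partner B has taken up 0.05 e of charge at the transition state. On the sulfur end stand a charge of -0.11 e on S8 at the reactant end of the path and a charge of 0.02 e on S8 at the transition state. On the alkene side stand a charge of -0.13 e on C9 at the reactant end of the path and a charge of -0.14 e on C9 at the transition state.

Energies have to rest on a stated footing before they can be compared. The level is ωB97M-V/def2-TZVP//B3LYP-D3(BJ)/def2-SVP in the gas phase and the energies are given in electronic energy, unless something else is named; a barrier is counted from the complex of the two partners. What does it cost to bring each partner into the shape of the saddle point? The electronic distortion energy of partner B at B3LYP-D3(BJ)/def2-SVP in the gas phase, 6.7 kcal/mol, is smaller than that of partner A, 14.9 kcal/mol. Against that cost stands an electronic interaction energy of -18.5 kcal/mol between the two distorted partners at the transition state at B3LYP-D3(BJ)/def2-SVP in the gas phase.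

What does the whole step come to? The calculation ends with a reaction energy of -40.2 kcal/mol in electronic energy between the minima at the two ends of the path at ωB97M-V/def2-TZVP//B3LYP-D3(BJ)/def2-SVP in the gas phase.

That leaves the height of the barrier, and a sceptic asks how much it depends on the functional chosen. Keeping the structures of the saddle point and of the minima on both sides as B3LYP-D3(BJ)/def2-SVP gave them, the barrier in electronic energy above the complex of the two partners in the gas phase is 10.2 kcal/mol at B3LYP-D3(BJ)/def2-SVP, 13.8 kcal/mol at M06-2X/6-311+G(d,p), 14.9 kcal/mol at M06-2X/def2-TZVP, 15.2 kcal/mol at ωB97X-D/def2-TZVP and 13.8 kcal/mol at ωB97M-V/def2-TZVP. The blind forecast of 15.0 kcal/mol for the barrier in electronic energy above the complex of the two partners at ωB97M-V/def2-TZVP//B3LYP-D3(BJ)/def2-SVP in the gas phase lies 1.2 kcal/mol over the calculated value and counts as a hit.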